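I start with what is drawn. `[CH2:3]=[S+:8][O-:2]` is a chain of three atoms: a methylene carbon C3, then sulfur S8, then oxygen O2. C3 carries two hydrogens and is double-bonded to S8. S8 stands in the middle and holds the formal positive charge. O2 holds the formal negative charge. That is one molecule settled.

The other is `C[C:6]#[C:7]c1cccc([N+](=O)[O-])c1`. C6 and C7 are joined by a triple bond. C6 carries a methyl group. C7 carries a phenyl ring, and that ring bears a nitro group in the meta position. The two ends of the alkyne are different, so the chain can add in two ways.

Path 1 joins C3 to C6 and O2 to C7: `[CH2:3]=[S+:8][O-:2].C[C:6]#[C:7]c1cccc([N+](=O)[O-])c1>>C[C:6]1=[C:7](c2cccc([N+](=O)[O-])c2)[O:2][S:8][CH2:3]1`. Path 2 joins C3 to C7 and O2 to C6: `[CH2:3]=[S+:8][O-:2].C[C:6]#[C:7]c1cccc([N+](=O)[O-])c1>>C[C:6]1=[C:7](c2cccc([N+](=O)[O-])c2)[CH2:3][S:8][O:2]1`. In each path two bonds form. Each product is a ring of five atoms: C3, S8, O2 and the two alkyne carbons. In each drawn product C3-S8 is a single bond and the bond between the alkyne carbons is a double bond. I mark the one difference between the rings. O2 sits on the aryl-bearing carbon in path 1 and on the methyl-bearing carbon in path 2.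

From these structures the forecaster reasoned that C3 would be the nucleophilic end of the chain. It reasoned that C3 would go to the alkyne carbon best able to accept electron density. The forecaster thought that attack of C3 on C6 would leave developing negative charge on C7 next to the aryl ring. It reasoned that the ring would delocalise that charge even with the nitro group in the meta position. The forecaster argued that attack of C3 on C7 would put the charge on C6 beside an electron-releasing methyl group, and that this would be destabilising. The forecaster expected that path 1 would have the lower barrier.

Barriers are counted from the separated molecules; unless something else is named they are given in electronic energy, in the gas phase, at ωB97M-V/def2-TZVP//B3LYP-D3(BJ)/def2-SVP. The blind forecast that path 1 would have the lower barrier does not hold: the barrier in electronic energy above the separated molecules at ωB97M-V/def2-TZVP//B3LYP-D3(BJ)/def2-SVP in the gas phase on path 2, 22.5 kcal/mol, and that on path 1, 23.3 kcal/mol, are about the same.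

What separates the two paths in numbers? The barrier in electronic energy above the separated molecules at ωB97M-V/def2-TZVP//B3LYP-D3(BJ)/def2-SVP in the gas phase of path 1 and that of path 2 lie 0.8 kcal/mol apart, which counts as about the same. Path 2 and path 1 lie too close to name a winner.

Now I go to the saddle points and follow each path there. In each transition state the reacting atoms form a ring of five atoms. The bond orders are of Wiberg's kind, in the IAO basis, at B3LYP-D3(BJ)/def2-SVP.

I take path 1 now. Its new bonds are C3-C6 and O2-C7. The optimised structure has C3-C6 at 2.06 Å and O2-C7 at 2.53 Å at the transition state of path 1. At the transition state of path 1, C3-C6 is further along than O2-C7.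

Path 2 comes next. Its new bonds are C3-C7 and O2-C6. Its saddle point shows C3-C7 at 2.23 Å and O2-C6 at 2.14 Å at the transition state of path 2.

How far have the new bonds come on each path? The mean share of their change in bond order that the two forming bonds have made at the transition state of path 2, 30%, and that at the transition state of path 1, 29%, are about the same. The transition state is early in both paths.

How evenly do the two new bonds share that change? The synchronicity at the transition state of path 2, 0.91, is larger than that at the transition state of path 1, 0.58.

Now I go to the end of each path and set the two five-membered rings side by side. The reaction energy in electronic energy between the separate, relaxed molecules of the two sides at ωB97M-V/def2-TZVP//B3LYP-D3(BJ)/def2-SVP in the gas phase on path 2, -51.5 kcal/mol, is lower than that on path 1, -49.6 kcal/mol.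

One thing remains to read: the barriers a second time. The barrier in electronic energy above the separated molecules at B3LYP-D3(BJ)/def2-SVP in the gas phase on path 2, 12.8 kcal/mol, and that on path 1, 12.4 kcal/mol, are about the same.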